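Notes to self, groups first, from `C/[N:8]=[CH:3]/[O:1][C:2](=O)C(F)F>>C[N:8]([CH:3]=[O:1])[C:2](=O)C(F)F`: N8 carries a methyl group, C3 carries a single hydrogen, and C2 is a carbonyl carbon bearing a difluoromethyl group. The step drawn here, read from left to right, is a Mumm rearrangement. On the left stands an open chain: N8 is double-bonded to C3, and O1 links C3 to C2. On the right stands a nitrogen with three carbon neighbours: N8 is singly bonded to the methyl carbon, to C3 and to C2. C3 and O1 now make up a formyl group, and C2 belongs to a difluoroacetyl group. The new bond is N8-C2, and O1-C2 is lost: C2 passes from O1 to N8. C3-O1 rises to a double bond, and C3-N8 drops to a single bond. By reaction energy is meant the difference between the reactant and the product, each at its lowest located minimum; one set of geometries, optimised at B3LYP-D3(BJ)/def2-SVP, serves both levels; the comparison is of electronic energies in the gas phase. From B3LYP-D3(BJ)/def2-SVP to B3LYP-D3(BJ)/def2-TZVP this step's reaction energy goes from -22.7 kcal/mol to -19.8 kcal/mol; that is a shift of +2.9 kcal/mol. Within the class, over 147 counted steps, the shift has a median of +2.1 kcal/mol, eight of ten from +1.2 kcal/mol to +2.8 kcal/mol; among those counted, this step lies over that span. Given a further step of the class, add 2.1 kcal/mol to its reaction energy at B3LYP-D3(BJ)/def2-SVP to estimate the one at B3LYP-D3(BJ)/def2-TZVP, usually to within 0.9 kcal/mol (how far that span reaches from its median); the margin is on the shift between the two levels alone, not on how accurate either level is. Applied to this step, the rule turns -22.7 kcal/mol into -20.6 kcal/mol (plus 2.1 kcal/mol); at B3LYP-D3(BJ)/def2-TZVP the calculation gives -19.8 kcal/mol, a gap of 0.8 kcal/mol, inside the margin; since the margin is the span's longer side, a step beyond the end nearer the median can still lie inside it.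

How often such an estimate holds was counted on some computed cases of the class; for further cases it may hold less often.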